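Looking at `O=c1o[cH:1][cH:6][cH:2][cH:4]1.C[Se][CH:8]=[CH2:3]>>C[Se][C@H:8]1[C@@H:4]2C(=O)O[C@@H:1]([CH:6]=[CH:2]2)[CH2:3]1`, the forecaster thought that the carbonyl of the ring would draw density away from the ring carbons and leave C1 and C4 electrophilic. As drawn, from left to right, this step is a Diels-Alder reaction of a 2-pyrone with an alkene. Partner A is `O=c1[cH:4][cH:2][cH:6][cH:1]o1`, which bears C1, C2, C4 and C6, and partner B is `[CH2:3]=[CH:8][Se]C`, which bears C3 and C8.

The ring of partner A has six members, five carbons and one oxygen. C1 stands next to the ring oxygen, and C4 stands next to the carbonyl carbon. In partner B the selenium and its methyl group sit on C8, while C3 is the terminal methylene carbon. Two bonds form, C1-C3 and C4-C8, and the carbonyl carbon and the ring oxygen remain as a bridge between C1 and C4 in the product. C8-C3 drops to a single bond, C4-C2 and C6-C1 drop to single bonds, and C2-C6 gains double-bond character.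

The forecaster reasoned that C1 would be the stronger electrophile of the two ring ends. The forecaster argued that the selenium lone pairs should push density onto C3 and should also stabilise positive character on C8. The forecaster reasoned that partner B would be the electron-rich side of a matched pairing, with C3 as the nucleophile for C1. The forecaster expected the polarisation by selenium to make the transition state markedly asynchronous. The forecaster concluded that C1-C3 should be well formed at the saddle point, and that C4-C8 should lag noticeably and remain long, since C8 could bear the developing positive character. The forecaster reasoned that partner A would have to give up some delocalisation energy, which should add to the barrier. The forecaster thought that the donor-acceptor match and the dispersion attraction between the selenium group and the ring should pull the barrier back down. The forecaster judged the transition state central, with C1-C3 well formed, C4-C8 long and the ring only partly pyramidalised.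

The energies come next. The setting, unless another is named: electronic energy, B3LYP-D3(BJ)/def2-TZVP//B3LYP-D3(BJ)/def2-SVP, the gas phase, with a barrier measured from the separated molecules. In the calculation, one set of structures, the saddle point and the minima on both sides as optimised at B3LYP-D3(BJ)/def2-SVP, gives a barrier in electronic energy above the separated molecules in the gas phase of 15.2 kcal/mol at B3LYP-D3(BJ)/def2-SVP, 14.8 kcal/mol at B3LYP-D3(BJ)/6-31G(d), 20.0 kcal/mol at M06-2X/def2-TZVP, 20.4 kcal/mol at ωB97M-V/def2-TZVP and 18.5 kcal/mol at B3LYP-D3(BJ)/def2-TZVP. The blind forecast of 19.0 kcal/mol for the barrier in electronic energy above the separated molecules at B3LYP-D3(BJ)/def2-TZVP//B3LYP-D3(BJ)/def2-SVP in the gas phase came out 0.5 kcal/mol too high, which counts as a hit. For the step as a whole, the computed result is a -19.5 kcal/mol reaction energy between the separate, relaxed molecules of the two sides, in electronic energy at B3LYP-D3(BJ)/def2-TZVP//B3LYP-D3(BJ)/def2-SVP in the gas phase.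

How the two partners meet in orbital terms is the next question. The frontier levels include the HOMO of partner B at -5.7 eV at B3LYP-D3(BJ)/def2-SVP and the LUMO of partner A at -1.9 eV at B3LYP-D3(BJ)/def2-SVP. The other pair of levels consists of the HOMO of partner A at -6.7 eV at B3LYP-D3(BJ)/def2-SVP and the LUMO of partner B at -0.1 eV at B3LYP-D3(BJ)/def2-SVP. The gap from the HOMO of partner B to the LUMO of partner A at B3LYP-D3(BJ)/def2-SVP, 3.8 eV, is smaller than the gap from the HOMO of partner A to the LUMO of partner B at B3LYP-D3(BJ)/def2-SVP, 6.6 eV.

The optimised saddle point has a single imaginary frequency of 505i cm-1, and the path runs in one stage. Now the geometry of the two new bonds. Their reference distances are C4-C8 at 1.56 Å at the product end of the path and C1-C3 at 1.54 Å. On the side of selenium, the saddle point has C4-C8 at 2.64 Å at the transition state. The forecast of 2.55 Å for C4-C8 came out 0.09 Å too short, which counts as a hit. At the opposite end of the alkene, the same structure has C1-C3 at 1.93 Å. The forecast of 2.15 Å for C1-C3 came out 0.22 Å too long.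

The electronic side of the same structure remains. Charges are IAO charges and bond orders are Wiberg bond orders in the IAO basis, at B3LYP-D3(BJ)/def2-SVP. Between the partners, partner B has given up 0.15 e of charge at the transition state, and partner A has taken up 0.15 e of charge at the transition state. Bond by bond, the forming pair carries a bond order of 0.23 for C4-C8 at the transition state and a bond order of 0.53 for C1-C3. The ring bonds of partner A stand at a bond order of 1.48 for C2-C6, a bond order of 1.41 for C4-C2 and a bond order of 1.27 for C6-C1. The bond between the alkene carbons stands at a bond order of 1.42 for C8-C3. Expressed as progress, C4-C8 stands at 24% of its change in bond order, and C1-C3 stands at 54% of its change in bond order. The two forming bonds have made 39% of their change in bond order on average, with a synchronicity of 0.61 at the transition state. The blind forecast that the transition state would be central does not hold: the saddle point is early. With the geometries unchanged, a better level, ωB97M-V/def2-TZVP, gives this step a reaction energy of -30.2 kcal/mol.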